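`CC[C:1]#[N+:4][N-:8]C.CC(=O)[C:5](C)=[CH2:2]`

Start with the ring of five atoms in which the bonds change: C1, N4 and N8 of `CC[C:1]#[N+:4][N-:8]C`, and C5 and C2 of `CC(=O)[C:5](C)=[CH2:2]`. What can you read off the drawing? The three-atom unit runs from C1, which carries the ethyl group and a triple bond to N4, through the positively charged N4, to the negatively charged N8, which carries a methyl group. In the partner, C5 holds a methyl group and the carbonyl group, and C2 is the bare methylene end of the double bond.

Now look at the two ends of the three-atom unit, C1 and N8. Each needs a new partner, and two carbons are on offer. How many ways can they pair up? Two, and you should write both out.

Here is one way: `CC[C:1]#[N+:4][N-:8]C.CC(=O)[C:5](C)=[CH2:2]>>CC[C:1]1=[N:4][N:8](C)[CH2:2][C@@:5]1(C)C(C)=O`. On this path, the substituted carbon at carbon path, C1-C5 forms and N8-C2 forms, and the new ring has N8 joined to the methylene carbon. Here is the other: `CC[C:1]#[N+:4][N-:8]C.CC(=O)[C:5](C)=[CH2:2]>>CC[C:1]1=[N:4][N:8](C)[C@@:5](C)(C(C)=O)[CH2:2]1`. On this one, the substituted carbon at nitrogen path, C1-C2 forms and N8-C5 forms, and the new ring has N8 joined to the substituted carbon. Both drawings share the rest: C5-C2 drops to a single bond, and C1-N4 goes from triple to double.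

So you have three questions for the calculation. How far has each new bond come at each transition state? What barrier does each path have? And where do the two transition states differ?

Some bookkeeping for what comes next: charges are IAO charges and bond orders are Wiberg bond orders in the IAO basis, at B3LYP-D3(BJ)/def2-SVP.

Follow the substituted carbon at carbon path to its transition state, where the five atoms stand in a ring, with the carbonyl group s-trans to the reacting double bond. How far have its new bonds come? C1-C5 has made 18% of its change in bond order at the transition state of the substituted carbon at carbon path, and N8-C2 has made 27% of its change in bond order. Now do the same for the rival. C1-C2 has made 24% of its change in bond order at the transition state of the substituted carbon at nitrogen path, and N8-C5 has made 13% of its change in bond order. Where do these saddle points stand along their paths? The transition state is early in both paths.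

Time for energies. The setting, unless another is named: electronic energy, ωB97M-V/def2-TZVP//B3LYP-D3(BJ)/def2-SVP, the gas phase; a barrier is measured from the separated molecules. What barriers do the two paths have? The barrier in electronic energy above the separated molecules at ωB97M-V/def2-TZVP//B3LYP-D3(BJ)/def2-SVP in the gas phase on the substituted carbon at carbon path, 0.2 kcal/mol, and that on the substituted carbon at nitrogen path, 0.3 kcal/mol, are about the same. And how wide is the gap between them? The barrier in electronic energy above the separated molecules at ωB97M-V/def2-TZVP//B3LYP-D3(BJ)/def2-SVP in the gas phase of the substituted carbon at nitrogen path and that of the substituted carbon at carbon path lie 0.1 kcal/mol apart, which counts as about the same. Can you name a path from that gap? The substituted carbon at carbon path and the substituted carbon at nitrogen path lie too close to name a winner. What about the two products? The reaction energy in electronic energy between the separate, relaxed molecules of the two sides at ωB97M-V/def2-TZVP//B3LYP-D3(BJ)/def2-SVP in the gas phase on the substituted carbon at carbon path, -68.5 kcal/mol, and that on the substituted carbon at nitrogen path, -69.4 kcal/mol, are about the same.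

Next, set the two transition states side by side, atom by atom. Take C1, the carbon that keeps its ethyl group on both paths: the charge on C1 at the transition state of the substituted carbon at carbon path, 0.06 e, is more positive than that at the transition state of the substituted carbon at nitrogen path, 0.03 e. Then take N8: the charge on N8 at the transition state of the substituted carbon at carbon path, -0.21 e, and that at the transition state of the substituted carbon at nitrogen path, -0.21 e, are about the same. What of the two carbons of the old double bond? The substituted carbon at carbon path shows a charge of -0.06 e on C5 at the transition state of the substituted carbon at carbon path and a charge of -0.25 e on C2. The substituted carbon at nitrogen path shows a charge of -0.03 e on C5 at the transition state of the substituted carbon at nitrogen path and a charge of -0.29 e on C2.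

Finally, look at the barriers once more, at the level that gave the geometries: the barrier in electronic energy above the separated molecules at B3LYP-D3(BJ)/def2-SVP in the gas phase on the substituted carbon at carbon path, -3.9 kcal/mol, and that on the substituted carbon at nitrogen path, -4.4 kcal/mol, are about the same.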